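Which bonds change in the step `N[C@@H:4]([NH:7]O)[CH2:3][OH:2]>>N[C@H:4]([OH:2])[CH2:3][NH:7]O`, and what does its barrier come to? In the reactant `N[C@H:4]([CH2:3][OH:2])[NH:7]O`, C4 bears an amino group, a hydrogen and the nitrogen N7 of a hydroxyamino group, and its neighbour C3 is a methylene carbon bearing the hydroxyl oxygen O2. In this step a carbon-nitrogen bond forms, a carbon-oxygen bond forms, a carbon-nitrogen bond breaks and a carbon-oxygen bond breaks; the steps of its class, steps that start from one molecule, taken from two public data sets and computed anew, all share this pattern of bonds between the same elements. The sorting looks at the changing bonds and at which of them share an atom, at nothing beyond in the molecule; the members hold up to 9 non-hydrogen atoms. The molecule is neutral and open-chain, with no ring as drawn. C3 and C4 are directly bonded, which places O2 one carbon away from C4 and N7 one carbon away from C3. N7 bears a hydrogen and a hydroxyl group of its own, and O2 bears one hydrogen. C4 is a stereocentre, and in the reactant it is the one carbon with two nitrogens on it. Four bonds change in the same step: C3-O2 breaks and C4-N7 breaks, while C3-N7 forms and C4-O2 forms. At the saddle point C3, O2, C4 and N7 form a ring of four atoms. The product `N[C@H:4]([OH:2])[CH2:3][NH:7]O` has C4 bearing the hydroxyl oxygen O2 beside its amino group, and C3 as a methylene carbon bearing the hydroxyamino nitrogen N7. The two barriers told here count from the minimum at the reactant end of the path; in this class one molecule passes through the saddle point; all at B3LYP-D3(BJ)/def2-SVP, geometries and harmonic frequencies too, as an ideal gas at 298.15 K and 1 atm. A Gibbs free energy of activation adds to the electronic barrier the changes in zero-point energy, thermal enthalpy and, times minus the temperature, entropy. This step's barrier: 86.3 kcal/mol in electronic energy, 81.7 kcal/mol in free energy; the correction is -4.6 kcal/mol. A lone molecule gives up neither its translation nor much of its rotation on the way up, so the entropy term stays small: -0.7 kcal/mol. Among 104 steps of this class the correction runs from -5.5 kcal/mol to -2.4 kcal/mol in four cases of five, with -4.1 kcal/mol as its median; the step told here lies inside that range. An estimate for a further step of the class: its electronic barrier with 4.1 kcal/mol taken off, give or take 1.7 kcal/mol; at least four counted steps in five bear that out. On this step the rule predicts 82.2 kcal/mol, the calculation finds 81.7 kcal/mol, 0.5 kcal/mol away, inside the margin.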